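`[CH3:4][OH:7].FC(F)(F)[C:6](c1ccccn1)=[O:2]>>[CH2:4]=[O:7].FC(F)(F)[C@H:6](c1ccccn1)[OH:2]`

`[CH3:4][OH:7].FC(F)[C:6](C(F)(F)F)=[O:2]>>[CH2:4]=[O:7].FC(F)[C@@H:6](C(F)(F)F)[OH:2]`

The two reactions shown share their class: either one, taken from left to right as drawn, is an uncatalysed transfer of two hydrogens from an alcohol to a carbonyl group.

Both the 2-pyridyl member and the difluoromethyl member have methanol on the left-hand side, with its carbon C4 and its oxygen O7, and formaldehyde on the right-hand side, which keeps C4 and O7. The partner of methanol on the left-hand side is in each case a ketone with a trifluoromethyl group on its carbonyl carbon C6, whose oxygen is O2. On the right-hand side this partner is a secondary alcohol, with the former H4 on C6 and the former H7 on O2. Two bonds form, H4-C6 and H7-O2, and two break, H4-C4 and O7-H7. C4-O7 rises to a double bond, and C6-O2 drops to a single bond. The one group that is changed is the remaining substituent on C6: a 2-pyridyl ring in the 2-pyridyl member, a difluoromethyl group in the difluoromethyl member. On both sides of each reaction this group sits directly on C6, an atom whose bonds change. The ring is joined to C6 through the ring carbon next to the ring nitrogen, which lies two bonds from C6. The difluoromethyl group is joined through its own carbon, which bears the two fluorines.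

Two reaction energies within 1.0 kcal/mol of each other are too close to call; otherwise the more negative one is named as the lower; the four reaction energies are electronic energies, computed for the gas phase; one definition serves both members: right-hand side less left-hand side, taken between the separate, relaxed molecules of the two sides; the four numbers rest on the structures optimised at B3LYP-D3(BJ)/def2-SVP.

The 2-pyridyl member's reaction energy at B3LYP-D3(BJ)/def2-SVP amounts to -3.0 kcal/mol, the difluoromethyl member's to -7.7 kcal/mol, so that the difluoromethyl member lies 4.7 kcal/mol lower.

At ωB97M-V/def2-TZVP the 2-pyridyl member shows a reaction energy of -3.5 kcal/mol, the difluoromethyl member one of -7.3 kcal/mol, so that the difluoromethyl member lies 3.8 kcal/mol lower.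

The difference, the difluoromethyl member's reaction energy less the 2-pyridyl member's, is itself a reaction energy: that of a formal exchange, the difluoromethyl member's reaction run forwards and the 2-pyridyl member's run backwards.

The shifts from B3LYP-D3(BJ)/def2-SVP to ωB97M-V/def2-TZVP are -0.5 kcal/mol (the 2-pyridyl member) and +0.4 kcal/mol (the difluoromethyl member); the difference between the two changes by 0.9 kcal/mol, from -4.7 kcal/mol to -3.8 kcal/mol.

For 249 pairs from 225 reactions of the class, the median sizes are 0.6 kcal/mol for the shift of a reaction energy and 0.5 kcal/mol for the change of a difference; in eight pairs out of ten the change stays at 1.2 kcal/mol or less; for the 157 pairs that can be ranked at B3LYP-D3(BJ)/def2-SVP, the ranking at ωB97M-V/def2-TZVP is the same in 139, reversed in none and too close to call in 18; this pair is part of that count.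

On a further pair from this class, the difference at B3LYP-D3(BJ)/def2-SVP serves as the estimate at ωB97M-V/def2-TZVP, to within 1.2 kcal/mol eight times out of ten; the lower member stays the lower in 139 of 157 pairs that can be ranked; for a single reaction energy the median shift is 0.6 kcal/mol, above the difference's 0.5 kcal/mol yet under two times that; whether either level is right in itself, these counts do not say.

In this pair the difference changes by 0.9 kcal/mol, within the rule's 1.2 kcal/mol; the difluoromethyl member stays the lower member, at B3LYP-D3(BJ)/def2-SVP and at ωB97M-V/def2-TZVP.

How often such an estimate holds was counted on some computed cases of the class; for further cases it may hold less often.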